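`C[c:10]1[n:2][cH:3][cH:7][n:8][n:9]1.O=[N+]([O-])[CH:5]=[CH2:11]`

C10-C11 and C7-C5 are the two bonds to be made in `C[c:10]1[n:2][cH:3][cH:7][n:8][n:9]1.O=[N+]([O-])[CH:5]=[CH2:11]>>C[C@@:10]12[N:2]=[CH:3][C@@H:7]([N:8]=[N:9]1)[C@@H:5]([N+](=O)[O-])[CH2:11]2`, and no bond has to be broken. What the remaining bonds undergo is a change of order.

Which atoms meet? The ring of `C[c:10]1[n:2][cH:3][cH:7][n:8][n:9]1` has six atoms. C10, which bears the methyl group, stands opposite C7, with N2 and C3 on one path between them and N9 and N8 on the other. The molecule `[CH2:11]=[CH:5][N+](=O)[O-]` brings the double bond C11-C5, where C5 carries the nitro group and C11 is the methylene end. C11 joins C10, and C5 joins C7.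

What becomes of the ring bonds and of the double bond? N9-N8 rises to a double bond, and N2-C3 rises to a double bond. C10-N9, N8-C7, C10-N2 and C3-C7 each drop to a single bond. C11-C5 drops to a single bond as well, and the nitro group stays on C5.

What stands at the end? Two molecules have become one, and no atom has left: the product is `C[C@@:10]12[CH2:11][C@H:5]([N+](=O)[O-])[C@@H:7]([CH:3]=[N:2]1)[N:8]=[N:9]2`. C10 is bonded to the methyl group, N2, N9 and C11. C7 is bonded to its hydrogen, C3, N8 and C5. These two carbons are the bridgeheads of a bicyclic skeleton with three bridges of two atoms each: N2 and C3, N9 and N8, C11 and C5.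

How high is the saddle point on the way to this skeleton?

No structure was relaxed in a solvent: each number there rests on single points at the gas-phase geometries and is set against the gas phase; energies are electronic, at B3LYP-D3(BJ)/def2-SVP, the barrier counted from the complex of the two partners; 0.5 kcal/mol or less counts as about the same. The calculation finds a barrier of 24.5 kcal/mol in the gas phase. In acetonitrile the conductor-like model lowers the barrier by 1.5 kcal/mol and SMD lowers it by 0.9 kcal/mol. In toluene the conductor-like model lowers the barrier by 0.7 kcal/mol and SMD raises it by 0.5 kcal/mol: the second counts as about the same as in the gas phase. Of the two solvents in the conductor-like model, acetonitrile gives the lower barrier, by 0.8 kcal/mol.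

By charge is meant the IAO charge. The labelled atoms as drawn are the ring atoms C10, N2, C3, C7, N8 and N9 and the carbons C5 and C11 of the double bond, and at them C10-C11 and C7-C5 form while N9-N8, C10-N9, N8-C7, C11-C5, C10-N2, C3-C7 and N2-C3 change their bond order. The labelled atoms bear about as much charge, whatever its sign, at the transition state as at the reactant end of the path. In every 100 steps computed alike whose labelled atoms bear about as much charge, signs aside, at the transition state, acetonitrile in the conductor-like model lowers the barrier in 51, raises it in 16 and leaves it about the same in 33: this step belongs to the 51 with the lower barrier; in SMD acetonitrile lowers this step's barrier.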